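Notes to self on the carboxyl shift in `C=C/C(N)=C(\N)C(=O)O`. The forecaster could see the two drawn structures, the list of bonds that change, and the method and medium that were asked about. It saw no energy, no geometry and no bond order from the calculation. Everything it said had to come from the drawings.

What the drawings show: the labelled reaction is `C=C/[C:9](N)=[C:2](/[C:5](=O)O)[NH2:4]>>C=C[C:9](N)([C:5](=O)O)[C-:2]=[NH2+:4]`. C5 is the carbon of the carboxyl group and starts out bonded to C2. C2 also bears the amino nitrogen N4 and is drawn with a double bond to C9. C9 carries the other amino group and the vinyl group. In the product the carboxyl group stands on C9, which now has four single bonds, while C2 is drawn with a negative charge and is now doubly bonded to a positively charged N4. So C5-C2 breaks and C5-C9 forms. The three atoms C2, C5 and C9 make up the ring of the transition state.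

Now the forecaster's reasoning, kept short. The forecaster pictured C5 bridging C2 and C9 on its way across. The forecaster reasoned that the charge-separated product would lie above the neutral conjugated reactant, and it reasoned that the saddle point should therefore look like the product. From that it expected the new bond to be further made than the old bond was broken at the saddle point, so the forming contact should be the tighter one of the pair. The forecaster judged the carboxyl group to be a poor migrating group, since its carbon was thought to offer no lone pair or pi system suited to bridging, which is a mistake: that carbon has no lone pair, but its carbonyl pi system can take part in bridging. The forecaster argued that leaving C2 would build up a carbanion there. With the conjugation expected to be lost as well, the climb should be that of a forced unimolecular rearrangement.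

Then the calculation, geometry to begin with. The saddle point it locates has C5-C9 at 1.77 Å and C5-C2 at 1.81 Å at the transition state. For reference, the calculation puts C5-C2 at 1.47 Å at the reactant end of the path, and on the other side it gives C5-C9 at 1.53 Å at the product end of the path. The mode that carries the molecule over the top shows up as a single imaginary frequency of 531i cm-1, and within it C5-C2 makes up 73% of the stretching of the two forming and breaking bonds in the imaginary mode.

How far has each bond gone? A word on the bookkeeping: the bond orders are of Wiberg's kind, in the IAO basis and the charges are IAO charges, at B3LYP-D3(BJ)/def2-SVP. The calculation gives a C5-C9 bond order of 0.54 at the transition state and a C5-C2 bond order of 0.49. In terms of progress, C5-C9 has made 57% of its change in bond order, and C5-C2 has made 56% of its change in bond order. The two neighbouring bonds come out with a C2-N4 bond order of 1.43 and a C2-C9 bond order of 1.13. For the atom drawn as a carbanion in the product, the calculation finds C2 with a charge of -0.01 e at the reactant end of the path and then C2 with a charge of -0.13 e at the transition state. As for the course of the path, the path runs in one stage.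

Energies next, and the convention for them: what follows is electronic energy at ωB97M-V/def2-TZVP on geometries from B3LYP-D3(BJ)/def2-SVP in the gas phase wherever nothing else is named, with each barrier counted from the minimum at the reactant end of the path. The calculation gives a 60.9 kcal/mol barrier in electronic energy above the minimum at the reactant end of the path at ωB97M-V/def2-TZVP//B3LYP-D3(BJ)/def2-SVP in the gas phase. Between the end points it gives a reaction energy of 37.5 kcal/mol in electronic energy between the minima at the two ends of the path at ωB97M-V/def2-TZVP//B3LYP-D3(BJ)/def2-SVP in the gas phase.

Item by item, for my calibration. On the forming bond: the blind forecast of 1.90 Å for C5-C9 at the transition state came out 0.13 Å too long, which counts as a hit. On the breaking bond: the forecast of 2.10 Å for C5-C2 came out 0.29 Å too long. On the place of the saddle point along the path: the blind forecast that the transition state would be late does not hold: the transition state is central. On the height of the climb: the blind forecast of 52.0 kcal/mol for the barrier in electronic energy above the minimum at the reactant end of the path at ωB97M-V/def2-TZVP//B3LYP-D3(BJ)/def2-SVP in the gas phase came out 8.9 kcal/mol too low.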